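`F/[CH:8]=[CH:9]\[CH:5]=[CH:6]/[CH:1]=[CH2:2]>>F[C@@H:8]1[CH2:2][CH:1]=[CH:6][CH:5]=[CH:9]1`

`Cl/[CH:8]=[CH:9]\[CH:5]=[CH:6]/[CH:1]=[CH2:2]>>Cl[C@@H:8]1[CH2:2][CH:1]=[CH:6][CH:5]=[CH:9]1`

Taken from left to right as drawn, the one reaction is a 6 pi electrocyclic ring closure and so is the other.

The fluoro member and the chloro member share one carbon skeleton. On the left-hand side of each stands an open chain running C2, C1, C6, C5, C9, C8, with three double bonds. On the right-hand side of each stands a six-membered ring with two double bonds. Reading the two sides against each other, C2-C8 is the new bond, and it closes the ring. No bond breaks outright. C2-C1 drops to a single bond, C6-C5 drops to a single bond, and C9-C8 drops to a single bond. C1-C6 rises to a double bond, and C5-C9 rises to a double bond. The one group changed is the halogen at the chain end: fluorine in the fluoro member, chlorine in the chloro member. It sits directly on C8 on both sides, an atom whose bonds change: on the left C8 is a double-bonded chain end, and on the right C8 is the ring carbon at one end of the new bond.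

Reactants and products keep their gas-phase structures, and the solvent model is applied to these in a single-point calculation; the level B3LYP-D3(BJ)/def2-SVP and electronic energy are common to the four reaction energies; for both members the reaction energy is taken between the reactant and the product, each at its lowest located minimum, right-hand side less left-hand side; lower means more negative or less positive, and a lower member is named only where the two differ by more than 1.0 kcal/mol.

In the gas phase the reaction energy of the fluoro member is -16.2 kcal/mol and that of the chloro member -17.2 kcal/mol; neither is named as the lower, since 1.0 kcal/mol is too close to call.

In a conductor-like polarizable continuum model of toluene the fluoro member shows a reaction energy of -16.4 kcal/mol, the chloro member one of -17.7 kcal/mol, so that the chloro member lies 1.3 kcal/mol lower.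

The chloro member's reaction energy less the fluoro member's equals the energy of an exchange on paper, in which the chloro member's reaction runs forwards and the fluoro member's backwards.

The shifts from the gas phase to the conductor-like model of toluene are -0.2 kcal/mol (the fluoro member) and -0.5 kcal/mol (the chloro member); the difference reads -1.0 kcal/mol in the gas phase and -1.3 kcal/mol in the conductor-like model of toluene and so changes by 0.3 kcal/mol.

For this class the count runs over 108 pairs, which draw on 88 reactions: a pair's difference changes by a median of 0.1 kcal/mol, against 0.2 kcal/mol for a reaction energy alone, both as sizes; in eight pairs out of ten the change is 0.3 kcal/mol or less; ranking is possible in the gas phase for 81 pairs: in the conductor-like model of toluene the ranking comes out the same in 77, opposite in none, too close to call in 4; this pair was itself counted.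

If the pair is a new one of this class, estimate the difference in the conductor-like model of toluene by the one in the gas phase; eight times out of ten the two lie within 0.3 kcal/mol; in 77 of the 81 ranked pairs the lower member stays the same; for a single reaction energy the median shift is 0.2 kcal/mol, two times the difference's 0.1 kcal/mol or more; the 0.3 kcal/mol reflects how the differences scatter, not how accurate the continuum model is.

This pair: a change of 0.3 kcal/mol in the difference, within the 0.3 kcal/mol that covers eight pairs in ten; and a ranking is possible in the conductor-like model of toluene (the chloro member lower) but not in the gas phase.

How often such an estimate holds was counted on some computed cases of the class; for further cases it may hold less often.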